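In `CO[B:9](OC)[CH2:4]/[CH:1]=[CH:7]/Cl.C[CH:6]=[O:5]>>CO[B:9](OC)[O:5][C@H:6](C)[C@H:7](Cl)[CH:1]=[CH2:4]`, the boron B9 carries two methoxy groups and the methylene carbon C4, the alkene carbon C7 carries a chlorine, and the carbonyl carbon C6 carries a methyl group. The step drawn here, read from left to right, is an allylboration of an aldehyde. Two molecules stand on the left side. One, `CO[B:9]([CH2:4]/[CH:1]=[CH:7]/Cl)OC`, is a dimethyl boronic ester in which C4 is joined to C1; C7-C1 is drawn as a double bond, with the chlorine and C4 trans across it. The other, `C[CH:6]=[O:5]`, is acetaldehyde, with O5 doubly bonded to C6. The right side holds one molecule, `[CH2:4]=[CH:1][C@@H:7](Cl)[C@@H:6](C)[O:5][B:9](OC)OC`, a borate ester in which B9 is bound to three oxygens, O5 among them. Two bonds are new on the product side: C7-C6 forms between the chlorine-bearing carbon and the carbonyl carbon, and B9-O5 forms between boron and the carbonyl oxygen. C4-B9 is lost. C1-C4 rises to a double bond, giving a terminal vinyl group; C7-C1 drops to a single bond, and O5-C6 drops to a single bond. The product's C6 is bound to O5, C7, the methyl group and a hydrogen; its C7 is bound to C6, C1, the chlorine and a hydrogen. Both are stereocentres, each drawn with a defined configuration. All energies are electronic energies in the gas phase; both levels are run on one set of geometries, from B3LYP-D3(BJ)/def2-SVP; reaction energies are differences between the separate, relaxed molecules of the two sides. This step's reaction energy is -40.1 kcal/mol at B3LYP/def2-SVP and -45.8 kcal/mol at B3LYP-D3(BJ)/def2-SVP: the reaction energy shifts by -5.7 kcal/mol. Among the 98 steps counted for this class, the median shift is -5.9 kcal/mol and eight of ten fall between -7.0 kcal/mol and -4.7 kcal/mol; this step is among those counted and lies inside that span. For a further step in this class, take 5.9 kcal/mol off the value at B3LYP/def2-SVP, and the result estimates that step's reaction energy at B3LYP-D3(BJ)/def2-SVP, give or take 1.2 kcal/mol, as far as that span reaches from the median; the margin tells how well the one level can stand in for the other in this class, not how accurate either is. For this step the rule yields -40.1 kcal/mol less 5.9 kcal/mol, that is -46.0 kcal/mol, where B3LYP-D3(BJ)/def2-SVP gives -45.8 kcal/mol; the two values lie 0.2 kcal/mol apart, inside the margin.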